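Start with the drawing, and read the groups off it: `CO/[CH:2]=[CH:7]/[CH:9]=[CH:4]/C.FC(F)[CH:1]=[O:8]>>CO[C@H:2]1[CH:7]=[CH:9][C@@H:4](C)[O:8][C@@H:1]1C(F)F`. What sits on the reacting atoms? C2 carries a methoxy group and C4 carries a methyl group. C1 is the aldehyde carbon, it carries a difluoromethyl group, and O8 is double-bonded to it. C7 and C9 link C2 and C4 into a chain of four carbons with two double bonds.

The step drawn here, read from left to right, is a hetero-Diels-Alder reaction of a diene with a heterodienophile.

Which bonds change? C2-C1 forms and C4-O8 forms. C2-C7 drops to a single bond, C9-C4 drops to a single bond and C1-O8 drops to a single bond, while C7-C9 rises to a double bond. The product is a ring of six atoms.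

What would you predict from this alone? The forecaster reasoned that the methoxy group would push electron density into the diene and raise its highest occupied orbital. It expected the difluoromethyl group to drain density from C1 and lower the empty orbital of the aldehyde. The forecaster concluded that this electronic match should pull the barrier down. The forecaster pictured the reaction energy as a trade of two pi bonds for two sigma bonds. It reasoned that the new carbon-oxygen single bond should help, but that a strong carbonyl pi bond and lost diene conjugation should offset part of this. It expected an exothermic step, less so than with an all-carbon partner.

Now, how high is the climb? Here the level is ωB97M-V/def2-TZVP//B3LYP-D3(BJ)/def2-SVP in the gas phase, energies are told in electronic energy and a barrier is measured from the separated molecules, save where something else is named. The exo transition state stands at a barrier of 22.2 kcal/mol above the separated molecules, in electronic energy at ωB97M-V/def2-TZVP//B3LYP-D3(BJ)/def2-SVP in the gas phase. The blind forecast of 22.0 kcal/mol for the barrier in electronic energy above the separated molecules at ωB97M-V/def2-TZVP//B3LYP-D3(BJ)/def2-SVP in the gas phase was 0.2 kcal/mol too low, which counts as a hit.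

That is one number for this saddle point; what are the others? Next in line comes a barrier of 24.1 kcal/mol above the separated molecules, in electronic energy with zero-point energy at ωB97M-V/def2-TZVP//B3LYP-D3(BJ)/def2-SVP in the gas phase. The following entry is a barrier of 23.1 kcal/mol above the separated molecules, in enthalpy at ωB97M-V/def2-TZVP//B3LYP-D3(BJ)/def2-SVP in the gas phase. Then you reach a barrier of 38.1 kcal/mol above the separated molecules, in free energy (harmonic, 1 atm) at ωB97M-V/def2-TZVP//B3LYP-D3(BJ)/def2-SVP in the gas phase. Swap the treatment of the low modes and you have a barrier of 38.4 kcal/mol above the separated molecules, in free energy (low modes after Grimme, 1 atm) at ωB97M-V/def2-TZVP//B3LYP-D3(BJ)/def2-SVP in the gas phase.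

The standard state of a free energy for dissolved molecules is the reference concentration at which each species is counted, a fixed amount of substance per volume instead of a fixed gas pressure. That reference gives a barrier of 36.2 kcal/mol above the separated molecules, in free energy (harmonic, 1 M) at ωB97M-V/def2-TZVP//B3LYP-D3(BJ)/def2-SVP in the gas phase. The low-mode variant gives a barrier of 36.5 kcal/mol above the separated molecules, in free energy (low modes after Grimme, 1 M) at ωB97M-V/def2-TZVP//B3LYP-D3(BJ)/def2-SVP in the gas phase.

Where does the step lead? The path comes to a reaction energy of -27.6 kcal/mol between the minima at the two ends of the path, in electronic energy at ωB97M-V/def2-TZVP//B3LYP-D3(BJ)/def2-SVP in the gas phase. A second figure is a reaction energy of -23.5 kcal/mol between the minima at the two ends of the path, in electronic energy at B3LYP-D3(BJ)/def2-SVP in the gas phase. A third is a reaction energy of -28.3 kcal/mol between the separate, relaxed molecules of the two sides, in electronic energy at ωB97M-V/def2-TZVP//B3LYP-D3(BJ)/def2-SVP in the gas phase. The blind forecast of -15.0 kcal/mol for the reaction energy in electronic energy between the separate, relaxed molecules of the two sides at ωB97M-V/def2-TZVP//B3LYP-D3(BJ)/def2-SVP in the gas phase was 13.3 kcal/mol too high.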